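I begin with the drawing: `O=C1OC[C@H]([C:8]1=[CH2:4])[C@H](OC(=O)C)/C=C(/CC(C=C(C)C)=O)C.[C:7](C)(C)C>>C(/C(=C/[C@@H](OC(=O)C)[C@@H]1COC(=O)[C:8]1[CH2:4][C:7](C)(C)C)C)C(=O)C=C(C)C`. C4 is a methylene carbon, doubly bonded to C8, and it carries two hydrogens. C8 carries the ring's carbonyl group on one side. On its other side stands a ring carbon with one hydrogen and a long side chain, which holds an acetate ester and a ketone. That ring has five atoms, one of them oxygen. C7 is the central carbon of the tert-butyl radical. It holds three methyl groups and the unpaired electron.

Now I list what has to change. No bond breaks. One bond forms: C4-C7. C4-C8 falls to a single bond. The product carries its unpaired electron on C8, next to the ring's carbonyl group. In kind, the step is an addition of a carbon radical at the methylene carbon of an alkene that bears a carbonyl group.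

I have my questions. How far apart are C4 and C7 in the transition state? How much has C4-C8 stretched there? How large is the barrier, and where does the step finish?

I take the geometry now. The double bond of the substrate comes with C4-C8 of length 1.33 Å at the path's start. The transition state has a C4-C7 separation of 2.36 Å at the saddle and C4-C8 measuring 1.35 Å at the saddle. The product has C4-C7 of length 1.56 Å at the path's end and C4-C8 measuring 1.48 Å at the product end.

I turn to the energies. For these, values are gas-phase free energy (298 K and 1 atm, low modes treated after Grimme), measured from the partners' complex. Energies and geometries are those of OrbMol v2 (a neural network potential). The calculation shows a barrier of 2.6 kcal/mol. That leaves the finish of the step, and for it I write down a reaction energy of -22.7 kcal/mol, between the path's two minima. Just one starting arrangement and conformer of the partners was followed. The potential imitates ωB97M-V with def2-TZVPD.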